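Question: what does this step make of its two molecules, atom by atom? In `Cl[C:5]([CH:9]=[C:4]=[O:8])=[O:2].FC(F)(F)/[N:1]=[CH:7]/c1ccccc1>>FC(F)(F)[N:1]1[C:4](=[O:8])[CH:9]=[C:5](Cl)[O:2][C@H:7]1c1ccccc1`, a chlorine atom sits on C5, the carbonyl carbon that carries O2 and is joined to C9; C9 bears one hydrogen and is double-bonded to C4, the ketene carbon with its oxygen O8. On the imine, a trifluoromethyl group sits on N1, and C7, double-bonded to N1, bears a hydrogen and a phenyl group. As drawn, from left to right, this step is a [4+2] cycloaddition of an alpha-oxoketene with an imine to a 2,3-dihydro-1,3-oxazin-4-one.

The product is one molecule, a six-membered ring of N1, C4, C9, C5, O2 and C7. Two bonds form. O2-C7 joins the oxygen of the carbonyl chloride group to the imine carbon, and C4-N1 joins the ketene carbon to the imine nitrogen. No bond breaks outright as drawn. O2-C5 drops to a single bond, C9-C4 drops to a single bond, and C7-N1 drops to a single bond, while C5-C9 rises to a double bond. In the ring, O2 links C5 and C7, and C4 is a carbonyl carbon bonded to N1 and C9. C7 carries O2, N1, its hydrogen and the phenyl group, and the product is drawn with one configuration at this stereocentre; neither molecule on the left has a stereocentre. N1 carries three carbons: C4, C7 and the carbon of the trifluoromethyl group.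

One set of geometries, optimised at B3LYP-D3(BJ)/def2-SVP, serves both levels; by reaction energy is meant the difference between the separate, relaxed molecules of the two sides; all energies are electronic energies in the gas phase. For this step the calculation gives a reaction energy of -20.5 kcal/mol at B3LYP-D3(BJ)/def2-SVP and of -10.5 kcal/mol at B3LYP-D3(BJ)/def2-TZVP; that is a shift of +10.0 kcal/mol. Among the 40 steps counted for this class, the median shift is +11.1 kcal/mol, with eight of ten between +8.6 kcal/mol and +12.3 kcal/mol; this step, one of those counted, lies inside that span. For a further step in this class, the reaction energy at B3LYP-D3(BJ)/def2-TZVP is estimated as the one at B3LYP-D3(BJ)/def2-SVP plus 11.1 kcal/mol, give or take 2.5 kcal/mol, that span's farthest reach from its median; the margin is on the shift between the two levels alone, not on how accurate either level is. Worked on this step, -20.5 kcal/mol plus 11.1 kcal/mol makes -9.4 kcal/mol; at B3LYP-D3(BJ)/def2-TZVP the calculation gives -10.5 kcal/mol, 1.1 kcal/mol away, inside the margin.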